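A: Start with the bonds. In `N[C:8](CC[CH3:4])=[O:9]` the terminal methyl carbon C4 carries H4, and the carbonyl carbon C8 is double-bonded to O9. To reach `N[C:8]1([OH:9])CC[CH2:4]1`, C4-H4 breaks, O9-H4 forms and C4-C8 forms. The carbon-oxygen double bond drawn in the amide is a single bond in the product.

B: Then the product is a four-membered carbon ring, with the amino group and the new hydroxyl group both on C8. Which atoms take part directly?

A: C4, H4, O9 and C8. At the saddle point these reacting atoms close a ring of four atoms.

B: I have three questions. Does the hydrogen leave C4 while it arrives at O9, or is there a gap between the two events? Where on the path does the transition state lie? And how high is the climb?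

A: Two conventions come in here. For the bond data, bond orders are Wiberg bond orders in the IAO basis and charges are IAO charges. For the energies, barriers are counted from the minimum at the reactant end of the path; unless something else is named they are given in electronic energy, in the gas phase, at B3LYP-D3(BJ)/def2-SVP.

B: Good. Begin at the reactant end and look at H4: to which atom does it belong there, and how wide is the gap between the two carbons?

A: In the calculation, at 2% of the stretch of the path in which the bonds change the electronic energy at B3LYP-D3(BJ)/def2-SVP in the gas phase is 28.2 kcal/mol above the minimum at the reactant end of the path, with C4-C8 at 2.49 Å (bond order 0.01), O9-H4 at 1.65 Å (0.06), C4-H4 at 1.12 Å (0.87).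

B: Now my first question, on the hydrogen transfer itself. How are the loss from carbon and the arrival at oxygen related?

A: On that the computed path is clear: along the path C4-H4 and O9-H4 change together.

B: Can you place both events on the path?

A: Yes. C4-H4 is half changed at 19% of the stretch of the path in which the bonds change, and O9-H4 is half changed at 21% of that stretch.

B: And the carbon-carbon bond that closes the ring?

A: C4-C8 is half changed at 40% of that stretch.

B: Next question. Where is the top?

A: The transition state lies at 28% of that stretch.

B: What do the three bonds look like at that place? I want to see where H4 stands, and the distance between C4 and C8.

A: There, at 28% of the stretch of the path in which the bonds change the electronic energy at B3LYP-D3(BJ)/def2-SVP in the gas phase is 86.1 kcal/mol above the minimum at the reactant end of the path, with C4-C8 at 2.43 Å (bond order 0.27), O9-H4 at 1.04 Å (0.61), C4-H4 at 1.82 Å (0.19).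

B: How does the ring bond compare with the new bond to oxygen at the saddle point?

A: O9-H4 is further along than C4-C8 at the transition state.

B: Move on toward the product end. The thing to watch now is the separation of C4 and C8, along with whatever is left between C4 and H4.

A: At 75% of the stretch of the path in which the bonds change the electronic energy at B3LYP-D3(BJ)/def2-SVP in the gas phase is 70.3 kcal/mol above the minimum at the reactant end of the path, with C4-C8 at 2.08 Å (bond order 0.71), O9-H4 at 0.96 Å (0.84), C4-H4 at 2.28 Å (0.01).

B: Is there any stop on the way, or does the path go through without one?

A: The path runs in one stage.

B: That leaves the height. What does the step cost from the amide?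

A: The optimised saddle point gives a barrier in electronic energy above the minimum at the reactant end of the path at B3LYP-D3(BJ)/def2-SVP in the gas phase that comes to 86.1 kcal/mol.

B: And with the second functional on the same geometries?

A: That single-point energy yields a barrier in electronic energy above the minimum at the reactant end of the path at ωB97M-V/def2-TZVP//B3LYP-D3(BJ)/def2-SVP in the gas phase that comes to 86.6 kcal/mol.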